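What barrier does the drawn step have, and what lengths do its changing bonds show at the transition state?

The drawn reaction is `c1c(cc2/C(C=C(C[OH:5])c2c1)=C/C(C)C)C.Cn1cc[n+:9]([C:7](=O)C)c1.C([O-:4])(=O)C(C)C>>[O:5]([C:7](=O)C)CC1=C/C(c2cc(C)ccc21)=C\C(C)C.C(C(C)C)(=O)[OH:4].c1[n:9]cn(c1)C`. The substrate carries a hydroxyl group, O5-H5, on a methylene group. The acetyl methylimidazolium bears a positive charge in its ring and joins the acyl carbon C7 to the ring nitrogen N9. The isobutyrate bears its negative charge on the carboxylate group, and O4 is its reacting oxygen. Between these structures O5-C7 forms and H5-O4 forms, while C7-N9 breaks and O5-H5 breaks. In the products the acetyl group sits on O5, the former H5 sits on O4, and the ring is neutral. What happens here is an acyl transfer from an acyl imidazolium ion to an alcohol, with a carboxylate taking the proton.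

The forecaster was given the structures, the bonds that change, the method and what was asked, but no number. The forecaster reasoned that the positively charged ring would strongly activate the acyl carbon. It reasoned that the basic carboxylate would help greatly by making the alcohol alkoxide-like. In the gas phase the reactants should form a tightly bound ion pair. The forecaster thought that this Coulomb stabilisation would deepen the well of the reactants. The barrier should therefore be not negligible, and the new bond should require some reorganisation and pyramidalisation at C7. At the saddle point the proton should be largely delivered to the carboxylate, because O5 would need substantial alkoxide character to attack. H5-O4 should therefore be close to a normal hydroxyl bond. The forecaster thought that C7-N9 would be weak and long for an amide-type link, since the ring nitrogen lone pair would be tied up in the cation. At the transition state that bond should be stretched but unbroken, since expulsion of the leaving group should mostly follow addition.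

A neural network potential named OrbMol v2 provided geometries and energies. The potential imitates ωB97M-V/def2-TZVPD. The electronic energies were corrected by a small network trained on like steps at the potential's target DFT level. Throughout, barriers count from the reactant-side minimum, in gas-phase electronic energy; in that minimum the molecules lie together as a single complex. The energy balance of the step is a -19.2 kcal/mol reaction energy, between the path's two minima, where the products remain together as one complex. Computed, this step has an 11.7 kcal/mol barrier, and the blind forecast of 10.0 kcal/mol for the barrier lies 1.7 kcal/mol under the calculated value. The barrier is counted from a single conformer and arrangement of the partners, and a lower one may exist.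

For the bonds, the Wiberg bond orders were computed with GFN2-xTB. For the proton's new bond, the reference is an H5-O4 distance of 1.01 Å at the end of the path. The optimised structure shows an H5-O4 distance of 1.18 Å in the transition state. The forecast of 1.12 Å for H5-O4 is 0.06 Å shorter than the calculated value. The proton's old bond shows O5-H5 at 0.99 Å at the path's reactant end, against an O5-H5 distance of 1.23 Å at the saddle. The proton's two bonds carry a bond order of 0.46 for H5-O4 and a bond order of 0.36 for O5-H5. For the incoming oxygen, the computation gives O5-C7 of length 1.84 Å in the transition structure with a bond order of 0.40 for O5-C7. The finished bond has O5-C7 at 1.35 Å at the product end. The bond to the ring carries a bond order of 0.80 for C7-N9 in the transition structure. The cation shows a C7-N9 separation of 1.45 Å at the path's start. Beside that stands a C7-N9 distance of 1.52 Å in the transition structure. As for the bond to the leaving ring, the forecast of 1.62 Å for C7-N9 is 0.10 Å longer than the calculated value. Zero-point energy is not part of the electronic energies, and a hydrogen moves in this step. The drawing leaves out a hydrogen bond from the former H5 to N9, present at the end. At the end of this path the imidazole has left the carbon; a shallow tetrahedral adduct on the way is not ruled out at the reference level.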